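`C[Se@:1](=[O:3])[CH2:2][CH2:5]C1CC1>>C[Se:1][OH:3].C1CC1[CH:5]=[CH2:2]`

`CC(=O)N[CH2:5][CH2:2][Se@@:1](C)=[O:3]>>CC(=O)N[CH:5]=[CH2:2].C[Se:1][OH:3]`

The pair shown is made of two reactions of a single class: each time, from left to right as drawn, a selenoxide syn elimination.

Both reactions change bonds at the same five named atoms: Se1, O3, C2, C5 and H5. The left-hand side of each is one molecule, a selenoxide, with O3 on Se1, and with Se1 joined to C2, C2 to C5, and C5 to H5. The right-hand side of each is two molecules: a small selenium compound with the former H5 on O3, and an alkene built from C2 and C5. The bond H5-O3 is new on the right-hand side, H5-C5 and C2-Se1 are gone, Se1-O3 drops to a single bond, and C5-C2 rises to a double bond. The one group that changes sits directly on C5, an atom whose bonds change, on both sides. In the cyclopropyl member it is a three-carbon ring, attached through a ring carbon. In the acetamido member it is an acetamido group, attached through its nitrogen.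

A reaction energy is, for both members, the difference between the separate, relaxed molecules of the two sides, left-hand side subtracted from right-hand side; reactants and products keep the structures optimised at B3LYP-D3(BJ)/def2-SVP, where their harmonic frequencies are computed as well; the four reaction energies are computed at B3LYP-D3(BJ)/def2-SVP for the gas phase; two reaction energies within 1.0 kcal/mol of each other are too close to call; otherwise the more negative one is named as the lower; the conditions behind a free energy are an ideal gas at 1 atm for each molecule, and 298.15 K; two product molecules have more free motion than the one reactant had, and only the free energy counts that gain of entropy.

The cyclopropyl member has a reaction energy of 4.3 kcal/mol in electronic energy, the acetamido member one of 0.1 kcal/mol; the difference comes to 4.2 kcal/mol, and the lower value belongs to the acetamido member.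

In free energy the reaction energy of the cyclopropyl member is -10.9 kcal/mol and that of the acetamido member -15.9 kcal/mol: the acetamido member is lower in reaction energy by 5.0 kcal/mol.

Run the acetamido member's reaction forwards and the cyclopropyl member's backwards, on paper: the energy of that exchange is the acetamido member's reaction energy less the cyclopropyl member's.

From electronic energy to free energy, -15.2 kcal/mol is the shift of the cyclopropyl member's reaction energy and -16.0 kcal/mol that of the acetamido member's; with its sign, the difference is -4.2 kcal/mol before and -5.0 kcal/mol after the change, 0.8 kcal/mol apart.

In this class, where 67 pairs of 71 reactions are counted, the median sizes are 15.4 kcal/mol for the shift of a reaction energy and 0.7 kcal/mol for the change of a difference; in eight pairs out of ten the change stays at 1.5 kcal/mol or less; 49 pairs can be ranked in electronic energy, and in free energy the ranking is unchanged in 42, reversed in 1 and lost, as too close, in 6; this pair was itself counted for the class.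

If a pair is a new one of this class, the difference in free energy can be put equal to the one in electronic energy, a rule that is off by 1.5 kcal/mol or less eight times out of ten; the lower member stays the lower in 42 of 49 pairs that can be ranked; single reaction energies are shifted at least twice as much, 15.4 kcal/mol against 0.7 kcal/mol in the median; whether the harmonic treatment is right in itself, these counts do not say.

This pair: a change of 0.8 kcal/mol in the difference, within the 1.5 kcal/mol that covers eight pairs in ten; the acetamido member stays the lower member, in electronic energy and in free energy.

How often such an estimate holds was counted on some computed cases of the class; for further cases it may hold less often.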